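In `CS/[CH:7]=[CH:2]/[CH:3]=[CH2:4].C[N:9]=[O:1]>>CS[C@H:7]1[CH:2]=[CH:3][CH2:4][O:1][N:9]1C`, a methylthio group sits on C7, one end of the diene, C4 at the other end is an unsubstituted methylene carbon, and a methyl group sits on N9 of the nitroso partner, whose O1 carries no substituent. The step drawn here, read from left to right, is a hetero-Diels-Alder reaction of a diene with a heterodienophile. The reactant side holds two molecules: a methylthio-substituted butadiene, with its double bonds C7-C2 and C3-C4, and nitrosomethane, with its nitrogen-oxygen double bond N9-O1. The product side holds one molecule, a six-membered ring made up of C7, C2, C3, C4, O1 and N9. Two bonds form: C7-N9 joins the sulfur-bearing carbon to nitrogen, and C4-O1 joins the methylene end to oxygen. Gone from the product side are the double bonds C7-C2, C3-C4 and N9-O1: each drops to a single bond, and C2-C3 rises to a double bond. C7 is a stereocentre in the product as drawn. Throughout this class two molecules become one; everything here is at B3LYP-D3(BJ)/def2-SVP in the gas phase, the geometries and harmonic frequencies too; for both reaction energies the reactant side's energy is taken off the product side's: a difference between the separate, relaxed molecules of the two sides; 298.15 K, every species an ideal gas at 1 atm. This step has an electronic reaction energy of -36.2 kcal/mol; in free energy it stands at -16.2 kcal/mol: a correction of +20.0 kcal/mol. The entropy term alone comes to +16.2 kcal/mol: the product is one molecule where two moved and turned freely, and that motion is now vibration; the remaining +3.8 kcal/mol of the correction comes from zero-point energy and thermal enthalpy. Leaving the class aside and counting all 22,021 computed steps in which two molecules become one, none larger than 28 non-hydrogen atoms, the median correction is +18.1 kcal/mol, four in five from +16.1 kcal/mol to +19.7 kcal/mol; so a step of no known class is estimated by its electronic reaction energy plus 18.1 kcal/mol, with 2.0 kcal/mol as the margin. That margin comes from the classes counted, most of them cycloadditions, and does not hold for every class: many steps that join two molecules add only about 15 kcal/mol. In this class by itself 648 steps are counted: a median correction of +18.7 kcal/mol, with four in five from +17.1 kcal/mol to +19.4 kcal/mol; the step told here stands over that range. Knowing the class sharpens the estimate: add 18.7 kcal/mol to the electronic reaction energy of a further step to reach the one in free energy, margin 1.6 kcal/mol, that range's farthest reach from its median; the margins told here describe the correction's spread, not the reaction energy's accuracy. For this step the coarser estimate is -18.1 kcal/mol, the computed value -16.2 kcal/mol: 1.9 kcal/mol away, inside the coarser rule's margin of 2.0 kcal/mol. By the class's rule the estimate is -36.2 kcal/mol plus 18.7 kcal/mol, or -17.5 kcal/mol: a gap of 1.3 kcal/mol to the computed -16.2 kcal/mol, inside that rule's margin of 1.6 kcal/mol; here the class's rule comes nearer; since the class's margin is the longer side of the class's range, a step beyond the end nearer the median can still lie inside that margin.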